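The diazo ester `COC(=O)[CH:6]=[N+:3]=[N-:8]` carries its reacting atoms in a chain: C6 bears one hydrogen and a methyl ester group and is drawn doubly bonded to N3, which has a formal positive charge, and N3 is drawn doubly bonded to the terminal N8, which has a formal negative charge. The alkene `NC(=O)[CH:4]=[CH2:9]` has a primary amide group and one hydrogen on C4, while C9 is a methylene end with no group on it. Each partner thus brings one reacting carbon that carries a carbonyl group: the ester carbonyl stands on C6 and the amide carbonyl on C4. The product as drawn is `COC(=O)[C@H:6]1[N:3]=[N:8][CH2:9][C@H:4]1C(N)=O`. Its ring holds five atoms, joined in the sequence C6, N3, N8, C9, C4 and back to C6. Every heavy atom of both partners stays in this product, and the two nitrogens remain bonded to each other inside the ring. C6 is joined to C4, so the two carbons that bear the carbonyl groups are neighbours in the ring. N8 is joined to C9, so the methylene end is bonded to the terminal nitrogen. Two bonds therefore form, C6-C4 and N8-C9. C6-N3 drops to a single bond, and C4-C9 drops to a single bond. N3-N8 is drawn as a double bond on both sides of the arrow. No atom of the product as drawn has a formal charge. C6 and C4 are both stereocentres in the product as drawn. At the saddle point of this step, the reacting atoms C6, N3, N8, C9 and C4 form a ring of five atoms.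

No structure was relaxed in a solvent: each number there rests on single points at the gas-phase geometries and is set against the gas phase; energies are electronic, at B3LYP-D3(BJ)/def2-SVP, the barrier counted from the complex of the two partners; 0.5 kcal/mol or less counts as about the same. The calculation gives this step a barrier of 21.6 kcal/mol in the gas phase. In acetonitrile the conductor-like model lowers the barrier by 1.7 kcal/mol and SMD lowers it by 2.6 kcal/mol. In toluene the conductor-like model lowers the barrier by 0.9 kcal/mol and SMD lowers it by 1.3 kcal/mol. In the conductor-like model the barrier comes out 0.8 kcal/mol lower in acetonitrile than in toluene. By charge is meant the IAO charge. The labelled atoms are the diazo carbon C6, the nitrogens N3 and N8, and the alkene carbons C4 and C9; C6-C4 and N8-C9 form, and C6-N3 and C4-C9 drop to single bonds. The labelled atoms bear 0.24 e less charge, whatever its sign, at the transition state than at the reactant end of the path. Of every 100 steps computed alike whose labelled atoms bear over 0.10 e less charge, signs aside, at the transition state, acetonitrile in the conductor-like model lowers the barrier in 31, leaves it about the same in 36 and raises it in 33: this step is one of the 31 with the lower barrier; in SMD acetonitrile lowers this step's barrier.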